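`C[C:4]#[N+:9][O-:5].C=CCN1C(=O)[CH:6]=[CH:2]C1=O`

How high is the barrier for each group on C4 in this ring closure, and which other quantity changes from member to member along with that barrier?

The one position that varies is C4, the carbon at one end of the three-atom chain C4, N9, O5, and five groups are tried on it: methyl in `CC#[N+][O-]`, bromo in `[O-][N+]#CBr`, hydrogen in `C#[N+][O-]`, vinyl in `C=CC#[N+][O-]` and chloro in `[O-][N+]#CCl`. The other reactant stays the same throughout: `C=CCN1C(=O)[CH:6]=[CH:2]C1=O`, with a double bond between C6 and C2 in its ring and, on the ring nitrogen, a three-carbon chain that ends in a double bond of its own. That chain takes no part in the change. For the methyl member, the labelled reaction is `C[C:4]#[N+:9][O-:5].C=CCN1C(=O)[CH:6]=[CH:2]C1=O>>C=CCN1C(=O)[C@@H:6]2[C:4](C)=[N:9][O:5][C@@H:2]2C1=O`.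

All five members share the same bond changes. C4-C6 forms and O5-C2 forms; these are the two new bonds, one at each end of the chain. C6-C2 drops to a single bond. C4-N9 is drawn triple in the reactant and double in the product. As drawn, N9 bears a positive charge and O5 a negative one in each reactant, and each product carries no formal charge. C6 and C2 each hold one hydrogen on both sides of the reaction, and each stands next to a carbonyl carbon. In every member the reacting atoms form a ring of five atoms at the transition state.

What differs sits directly on a reacting atom: the group is attached to C4, the atom that takes up the new bond to C6. The ring size, the atoms that form the new bonds and the place of the group are common to the whole series. The members differ in the atom joined to C4 and in what that atom carries. As drawn, they fall into three kinds. In the methyl and vinyl members a carbon is joined to C4; in the methyl member it carries three hydrogens, and in the vinyl member it starts a double bond. In the bromo and chloro members a halogen atom is joined to C4. In the hydrogen member a hydrogen atom stands there alone.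

Do the barriers group the way the drawn atoms do? For the energies that answer this, unless something else is named, an energy here is an electronic energy at ωB97M-V/def2-TZVP on geometries from B3LYP-D3(BJ)/def2-SVP in the gas phase, and a barrier is counted from the separated molecules. In rising order of the barrier in electronic energy above the separated molecules at ωB97M-V/def2-TZVP//B3LYP-D3(BJ)/def2-SVP in the gas phase: the chloro member, 5.4 kcal/mol; the bromo member, 6.5 kcal/mol, and the vinyl member, 7.2 kcal/mol, and the methyl member, 7.5 kcal/mol, about the same; the hydrogen member, 10.8 kcal/mol. The spread comes to a range of 5.4 kcal/mol between the lowest and the highest value of the barrier in electronic energy above the separated molecules at ωB97M-V/def2-TZVP//B3LYP-D3(BJ)/def2-SVP in the gas phase in the series.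

Which quantity changes along with these barriers? Take one at a time, beginning with the energy of the whole reaction, from the separate reactants to the ring product. Does the reaction energy go along with the barrier here? In rising order of the reaction energy in electronic energy between the separate, relaxed molecules of the two sides at ωB97M-V/def2-TZVP//B3LYP-D3(BJ)/def2-SVP in the gas phase: the chloro member, -58.4 kcal/mol; the bromo member, -55.6 kcal/mol; the vinyl member, -50.9 kcal/mol; the methyl member, -49.3 kcal/mol; the hydrogen member, -48.2 kcal/mol. Among the five members, in every pair that differs in both, the lower barrier in electronic energy above the separated molecules at ωB97M-V/def2-TZVP//B3LYP-D3(BJ)/def2-SVP in the gas phase goes with the lower reaction energy between the separate, relaxed molecules of the two sides.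

The group stands on C4, and the next length to ask about is C4-C6. In rising order of the length of C4-C6 at the transition state: the hydrogen member, 2.16 Å, and the methyl member, 2.17 Å, and the vinyl member, 2.19 Å, about the same; the bromo member, 2.23 Å, and the chloro member, 2.25 Å, about the same. Among the five members, in every pair that differs in both, the lower barrier in electronic energy above the separated molecules at ωB97M-V/def2-TZVP//B3LYP-D3(BJ)/def2-SVP in the gas phase goes with the longer C4-C6 distance at the transition state; in three further pairs the barrier differs though that distance does not.

The remaining questions concern the two new bonds, and bond orders are Wiberg bond orders in the IAO basis, at B3LYP-D3(BJ)/def2-SVP. How far have C4-C6 and O5-C2 come at the saddle point? The transition state is early in all five members. Bond by bond, C4-C6 has covered 32% of the way to its product bond order at the transition state of the methyl member, and O5-C2 has covered 25% of the way to its product bond order. On average the two forming bonds stand at 28% of their change in bond order, and on average the two forming bonds stand at 24% of their change in bond order at the transition state of the bromo member. The hydrogen and vinyl members come next: on average the two forming bonds stand at 27% of their change in bond order at the transition state of the hydrogen member, and on average the two forming bonds stand at 28% of their change in bond order at the transition state of the vinyl member. For the chloro member, on average the two forming bonds stand at 22% of their change in bond order at the transition state of the chloro member.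

How evenly do the two new bonds share the change? The optimised structures carry a synchronicity of 0.89 at the transition state of the methyl member, a synchronicity of 0.88 at the transition state of the bromo member and a synchronicity of 0.83 at the transition state of the hydrogen member. The remaining two carry a synchronicity of 0.88 at the transition state of the vinyl member and a synchronicity of 0.88 at the transition state of the chloro member.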